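Which bonds have to be made and broken in `C[CH2:1]/[CH:7]=[CH:6]\[CH:5]=[CH:11]/[C:3](c1ccccc1)=[CH2:10]>>C\[CH:1]=[CH:7]/[CH:6]=[CH:5]\[CH:11]=[C:3](\c1ccccc1)[CH3:10]`, and what barrier does this step carry? As drawn, from left to right, this step is a [1,7]-sigmatropic hydrogen shift.

H1-C10 has to be made and H1-C1 has to be broken. The remaining changes are changes of bond order along the carbon chain.

The reactant is an open chain of seven carbons, running C1, C7, C6, C5, C11, C3, C10, with a methyl group attached to C1. Three double bonds alternate along it, C7-C6, C5-C11 and C3-C10, and they are joined by the single bonds C6-C5 and C11-C3. C1 is the saturated end of this chain: a methylene carbon that bears the methyl group, H1, a second hydrogen and C7. C10 is the opposite end, a terminal methylene carbon doubly bonded to C3. C3 bears the phenyl group and has no hydrogen. C7, C6, C5 and C11 each bear one hydrogen and no other group. As drawn, the chain runs cis across both C7-C6 and C5-C11.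

H1 passes from C1 to C10, from one end of the chain to the other. C1-C7, C6-C5 and C11-C3 each rise to a double bond, and C7-C6, C5-C11 and C3-C10 each drop to a single bond. In the product, C1 bears the methyl group and one hydrogen, and C10 has become a methyl group on C3 that holds the former H1. C1-C7 and C6-C5 are drawn cis, and across C11-C3 the phenyl group stands trans to C5.

On geometries from B3LYP-D3(BJ)/def2-SVP throughout: electronic energies in the gas phase, with barriers from the reactant at its lowest located minimum. This step's barrier reads 22.4 kcal/mol at M06-2X/def2-TZVP and 24.4 kcal/mol at ωB97M-V/def2-TZVP, a move by +2.0 kcal/mol. Of its class 151 steps are computed alike: for them that move has a median of +1.4 kcal/mol, and eight of ten lie between +1.0 kcal/mol and +1.9 kcal/mol: this step lies over the upper end of that span. In eight of ten or more of these steps the class's median, added to the barrier at M06-2X/def2-TZVP, gave the barrier at ωB97M-V/def2-TZVP to within 0.5 kcal/mol: on a next step of the class computed alike allow for that much. Tried on this step: 23.8 kcal/mol expected, 24.4 kcal/mol found at ωB97M-V/def2-TZVP: off by 0.6 kcal/mol, outside the allowance.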